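`[CH2:7]=[N+:8]=[N-:3].C/[N:5]=[CH:1]/CC(F)F`

The ring of atoms in which the bonds change has five members, C7, N8, N3, N5 and C1, and the step that closes it is drawn as `[CH2:7]=[N+:8]=[N-:3].C/[N:5]=[CH:1]/CC(F)F>>C[N:5]1[N:3]=[N:8][CH2:7][C@H:1]1CC(F)F`. The step drawn here, read from left to right, is a 1,3-dipolar cycloaddition of a diazo compound to an imine.

Two molecules stand on the left. The first, `[CH2:7]=[N+:8]=[N-:3]`, is diazomethane, a chain of C7, N8 and N3 with a methylene end at C7; N8 carries the formal positive charge and N3 the formal negative charge. The second, `C/[N:5]=[CH:1]/CC(F)F`, is an imine. Its nitrogen N5 bears a methyl group, and its carbon C1 bears one hydrogen and a difluoroethyl chain, drawn trans to that methyl group across the double bond. Both fluorine atoms stand on the terminal carbon of the chain, with a methylene group between that carbon and C1.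

One molecule stands on the right: `C[N:5]1[N:3]=[N:8][CH2:7][C@H:1]1CC(F)F`, a five-membered ring of three nitrogen atoms and two carbon atoms, with no formal charge on any atom. Two bonds are new there. C7-C1 joins the methylene end of the diazo unit to the imine carbon, and N3-N5 joins the terminal nitrogen of that unit to the imine nitrogen. In the same step, C7-N8 drops to a single bond, and C1-N5 drops to a single bond. C1 is now a stereocentre, drawn as one enantiomer, and the methyl group and the difluoroethyl chain stand on adjacent ring atoms.

Each reaction energy is the difference between the separate, relaxed molecules of the two sides: what the product side has, less what the reactant side has; the class is one in which two molecules become one; geometries, harmonic frequencies and energies are all computed at B3LYP-D3(BJ)/def2-SVP in the gas phase; 298.15 K, every species an ideal gas at 1 atm. The correction of this step is +18.1 kcal/mol: its reaction energy is -26.3 kcal/mol in electronic energy and -8.2 kcal/mol in free energy. +13.8 kcal/mol is the entropy term by itself: two freely moving molecules have become one, which trades translation and rotation for vibration; the rest of the correction, +4.3 kcal/mol, is zero-point energy and thermal enthalpy. Leaving the class aside and counting all 22,021 computed steps in which two molecules become one, none larger than 28 non-hydrogen atoms, around a median of +18.1 kcal/mol, four in five of the corrections lie from +16.1 kcal/mol to +19.7 kcal/mol; for a step whose class is not counted, that gives: electronic reaction energy plus 18.1 kcal/mol, margin 2.0 kcal/mol. That count is mostly of cycloadditions, though, and a whole class of any kind can lie outside its margin, often at about 15 kcal/mol. Counting this class alone, 68 steps give a median correction of +18.6 kcal/mol, four in five between +17.5 kcal/mol and +19.5 kcal/mol; this step lies inside that range. The reaction energy in free energy of a further step of this class is estimated by its electronic reaction energy plus 18.6 kcal/mol, the margin being 1.1 kcal/mol (how far that range reaches from its median); neither margin says how accurate a reaction energy is at this level: each measures the spread of the correction. On this step the rule by the count of molecules gives -8.2 kcal/mol, which is the computed value to the tenth. By the class's median, -26.3 kcal/mol plus 18.6 kcal/mol, the estimate for this step is -7.7 kcal/mol: a gap of 0.5 kcal/mol to the computed -8.2 kcal/mol, inside the class's margin of 1.1 kcal/mol; of the two the rule by the count of molecules lands nearer.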